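`[CH:2]#[N+:1][O-:6].FC(F)(F)[N:8]=[CH2:9]`

Which bonds change when these two molecules meet, and how far can a barrier for this reaction be carried to a further one of its class?

The bonds change in a ring of five reacting atoms at the saddle point, C2, N1, O6, C9 and N8, and the reaction as drawn is `[CH:2]#[N+:1][O-:6].FC(F)(F)[N:8]=[CH2:9]>>FC(F)(F)[N:8]1[CH:2]=[N:1][O:6][CH2:9]1`.

As drawn, from left to right, this step is a 1,3-dipolar cycloaddition of a nitrile oxide to an imine.

One partner, `[CH:2]#[N+:1][O-:6]`, is a chain of three heavy atoms. C2 carries one hydrogen and is drawn with a triple bond to N1. N1 bears a formal positive charge and is bonded to O6, which bears a formal negative charge. Nothing else stands on this molecule.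

The other partner, `FC(F)(F)[N:8]=[CH2:9]`, has a double bond between N8 and C9. C9 is a methylene end with two hydrogens. N8 bears the trifluoromethyl group, a carbon with three fluorine atoms on it. That group stands outside the labelled atoms, and none of its bonds changes.

Two bonds form, and each links one partner to the other. C2-N8 is a new bond from the carbon of the nitrile oxide to the nitrogen of the imine. O6-C9 is a new bond from the oxygen of the nitrile oxide to the methylene carbon of the imine. C2-N1 drops from a triple to a double bond. N8-C9 drops to a single bond. N1-O6 is drawn as a single bond on both sides of the arrow.

What is new in `FC(F)(F)[N:8]1[CH:2]=[N:1][O:6][CH2:9]1` is a ring of five atoms, closed by those two new bonds. N8 now has three single bonds, to C2, to C9 and to the trifluoromethyl group. C9 stands between O6 and N8, and N1 and O6 bear no formal charge.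

In this class two molecules meet at the saddle point; level, geometries and harmonic frequencies: B3LYP-D3(BJ)/def2-SVP, gas phase; both barriers count from the separated molecules. Vibrations keep half a quantum each even at absolute zero: the zero-point energy; its change on the way to the saddle point goes into the barrier. 8.7 kcal/mol in electronic energy, 10.1 kcal/mol with zero-point energy: a correction of +1.4 kcal/mol. 57 reactions of the class are counted: their median correction is +0.8 kcal/mol, and four of five run from +0.5 kcal/mol to +1.4 kcal/mol. A margin of 0.6 kcal/mol around the electronic barrier plus 0.8 kcal/mol took in at least four in five of these reactions: keep it for a further reaction. This reaction's own sum, 9.5 kcal/mol, misses the computed 10.1 kcal/mol by 0.6 kcal/mol: inside the margin.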